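Question: how high is the barrier, and what does the transition state look like, when `NC(CO)CO` and `C=O` exchange a carbon group and a hydrogen in the step `OC[CH:4]([NH2:1])[CH2:8]O.[O:5]=[CH2:9]>>[H]/[N:1]=[CH:4]/CO.O[CH2:8][CH2:9][OH:5]`?

The forecaster pictured a transfer of two groups around a closed array of reacting atoms, in which a carbon group would travel where a hydrogen usually does. The forecaster reasoned that the travelling carbon would have to be bound to its old and its new neighbour at once through a poorly directed orbital. It reasoned that the carbon-carbon bond to be given up should be strong and not polarised toward cleavage, and that the hydroxyl group on the travelling carbon would offer no real support. The forecaster thought that the gain from the new double bond and the new bond from oxygen to hydrogen would help the energy balance, but that it would do nothing much for the climb. A very demanding barrier was therefore expected. The forecaster argued that the hydrogen transfer and the carbon shift would be coupled through the growing imine, so the hydrogen was expected to sit midway between nitrogen and oxygen. The forecaster judged that breaking and forming among the heavy atoms should be balanced, so that the transition state would be central.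

Now the structures themselves. To name the two molecules, partner A is `[NH2:1][CH:4](CO)[CH2:8]O`, which bears N1, C4, H1 and C8, and partner B is `[CH2:9]=[O:5]`, which bears O5 and C9. C8-C9 forms and O5-H1 forms. C8-C4 breaks and H1-N1 breaks. C4-N1 rises to a double bond, and C9-O5 drops to a single bond. The products are the imine `[H]/N=C/CO` and the diol `OCCO`. At the saddle point the reacting atoms form a ring of six atoms.

The hydrogen comes up for inspection at once. In partner A the calculation starts with H1-N1 at 1.02 Å at the reactant end of the path, and the optimised saddle point has H1-N1 at 1.11 Å at the transition state. On this bond, the forecast of 1.25 Å for H1-N1 came out 0.14 Å too long, which counts as a hit. Toward the oxygen of partner B the same structure has O5-H1 at 1.42 Å. The forecast of 1.25 Å for O5-H1 came out 0.17 Å too short.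

For the carbon group, the saddle point shows C8-C4 at 2.43 Å and C8-C9 at 2.17 Å.

How far has each bond come? As a convention, the bond orders are of Wiberg's kind, in the IAO basis and the charges are IAO charges, at B3LYP-D3(BJ)/def2-SVP. By this count, C8-C4 stands at 70% of its change in bond order at the transition state, and C8-C9 stands at 45% of its change in bond order. Among the heavy atoms, breaking thus runs ahead of forming, where the forecaster had expected a balance. For the hydrogen, H1-N1 stands at 28% of its change in bond order, and O5-H1 stands at 26% of its change in bond order. Over the whole set, on average the four forming and breaking bonds stand at 42% of their change in bond order. As for the place of the saddle point along the change, the blind forecast that the transition state would be central holds: the transition state is central.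

What remains is the height. For all that comes now, energies are given in electronic energy at M06-2X/def2-TZVP//B3LYP-D3(BJ)/def2-SVP in the gas phase, unless something else is named, and a barrier is counted from the separated molecules. The climb comes out as a barrier of 71.2 kcal/mol in electronic energy above the separated molecules at M06-2X/def2-TZVP//B3LYP-D3(BJ)/def2-SVP in the gas phase. Against that number, the blind forecast of 58.0 kcal/mol for the barrier in electronic energy above the separated molecules at M06-2X/def2-TZVP//B3LYP-D3(BJ)/def2-SVP in the gas phase came out 13.2 kcal/mol too low.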